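A: The forecaster reasoned that this ring would come apart unevenly, with the bond to the carbonyl carbon lagging.

B: Which ring, and which bonds?

A: The reactant `O=[C:7]1[CH2:6][CH:8](Br)[CH2:3]1` is a four-membered ring of C7, C6, C8 and C3, with the carbonyl group at C7 and the bromine on C8. C6-C8 and C3-C7 are the two ring bonds that break, and they lie opposite each other.

B: Are those two bonds alike?

A: As drawn they differ. C6 and C3 are both methylene carbons, but C6-C8 ties one of them to the carbon bearing the bromine, whereas C3-C7 ties the other to the carbonyl carbon.

B: And what comes out?

A: C7 and C6 make up the ketene `[CH2:6]=[C:7]=O`, with the oxygen staying on C7. C8 and C3 make up the alkene `[CH2:3]=[CH:8]Br`, with the bromine staying on C8. C6-C7 rises to a double bond, and so does C8-C3.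

A: The step drawn here, read from left to right, is a [2+2] cycloreversion of a cyclobutanone to a ketene and an alkene.

B: How did the forecaster picture the opening?

A: It reasoned that C7 could keep bonding to C3 while C6-C8 stretched. The forecaster thought that the ketene fragment would tolerate a twisted approach of the alkene fragment.

B: And the bromine on C8?

A: The bromine should stabilise partial radical or cationic character at C8. That should ease the breaking of C6-C8 and should shift still more of the unevenness onto that bond.

B: What did that mean for the two distances at the transition state?

A: The forecaster expected C6-C8 to be stretched far towards broken, and it expected C3-C7 to be only moderately stretched.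

B: How high should the barrier be?

A: The forecaster reasoned that the bromine would lower the barrier somewhat, but it judged that two carbon-carbon sigma bonds would still have to be paid for.

B: Where on the path should the saddle point lie?

A: The forecaster reasoned that the step would be clearly endothermic, so the transition state should lie late and should resemble the separated fragments.

B: Now the calculation. How high is the climb?

A: For the energies, barriers are counted from the reactant at its lowest located minimum; unless something else is named they are given in electronic energy, in the gas phase, at ωB97X-D/def2-SVP//B3LYP-D3(BJ)/def2-SVP. The barrier in electronic energy above the reactant at its lowest located minimum in the gas phase, always with the saddle point and the minima on both sides as optimised at B3LYP-D3(BJ)/def2-SVP, comes to 53.8 kcal/mol at B3LYP-D3(BJ)/def2-SVP, 55.5 kcal/mol at B3LYP/6-31G(d), 54.9 kcal/mol at B3LYP-D3(BJ)/6-31G(d), 56.3 kcal/mol at PBE0-D3(BJ)/def2-TZVP and 64.1 kcal/mol at ωB97X-D/def2-SVP. The blind forecast of 52.0 kcal/mol for the barrier in electronic energy above the reactant at its lowest located minimum at ωB97X-D/def2-SVP//B3LYP-D3(BJ)/def2-SVP in the gas phase was 12.1 kcal/mol too low.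

B: On to the geometry. What happens to C6-C8?

A: The path opens with C6-C8 at 1.55 Å at the reactant end of the path and arrives at C6-C8 at 2.63 Å at the transition state. The forecast of 2.45 Å for C6-C8 was 0.18 Å too short.

B: And C3-C7?

A: That bond goes from C3-C7 at 1.54 Å at the reactant end of the path to C3-C7 at 1.71 Å at the transition state. The forecast of 1.90 Å for C3-C7 was 0.19 Å too long. For what comes next, by bond order is meant the Wiberg bond order in the IAO basis, by charge the IAO charge, at B3LYP-D3(BJ)/def2-SVP.

B: What do the bond orders say about the ring bonds?

A: The bond order of C6-C8 at the transition state, 0.32, is smaller than that of C3-C7, 0.65. For the bonds that end up in the two products, the saddle point has a C6-C7 bond order of 1.41 at the transition state and a C8-C3 bond order of 1.28.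

B: What about the charges on the two carbons of the ketene?

A: At C7 the calculation has a charge of 0.39 e on C7 at the reactant end of the path, then a charge of 0.33 e on C7 at the transition state. At C6 it has a charge of -0.31 e on C6 at the reactant end of the path, then a charge of -0.39 e on C6 at the transition state.

B: How far has each ring bond come?

A: C6-C8 has covered 68% of the way to its product bond order. C3-C7 has covered 32% of the way to its product bond order. The two breaking bonds have made 50% of their change in bond order on average. The same structure has a synchronicity of 0.64 at the transition state. Along the path the bonds change in one stage.

B: Where, then, does the saddle point lie?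

A: The blind forecast that the transition state would be late does not hold: this is a central transition state.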